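Let us start with what is on the board: `F[C:3]([CH:4]=[CH2:9])=[CH2:2].Fc1ccc(C[CH:5]=[O:1])cc1>>Fc1ccc(C[C@@H:5]2[CH2:2][C:3](F)=[CH:4][CH2:9][O:1]2)cc1`. On the left, a fluorine sits on C3, and C3 carries the methylene end C2 by a double bond and the CH unit C4 by a single bond. C4 is double-bonded to the other methylene end, C9. The second molecule has a carbonyl group, C5 double-bonded to O1. C5 carries a hydrogen and a methylene link to a ring with a fluorine para to that link.

Now we read across the arrow. Two bonds form: C2-C5 forms, and C9-O1 forms, so a six-membered ring closes with O1 in it. C3-C4 rises to a double bond. C2-C3 drops to a single bond, C4-C9 drops to a single bond, and C5-O1 drops to a single bond. The fluorine stays on C3.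

The step drawn here, read from left to right, is a hetero-Diels-Alder reaction of a diene with a heterodienophile.

How high should the climb be for this pair? The forecaster reasoned that the fluorine was a weak donor and a strong inductive acceptor. It concluded that the diene would be little more reactive than a plain one. The forecaster judged that the distant fluorinated ring would affect the carbonyl only faintly. It assumed a partner unactivated by any catalyst or strong withdrawing group. A barrier clearly above those of activated all-carbon partners was therefore expected. As for the energy of reaction, the forecaster reasoned that two pi bonds were traded for two sigma bonds. It expected the strong carbonyl pi bond to hold the gain below that of an all-carbon case. The forecaster still expected a clear net gain from a relaxed ring.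

To put numbers on the board, we fix the terms: the level is ωB97M-V/def2-TZVP//B3LYP-D3(BJ)/def2-SVP in the gas phase, the energies are given in electronic energy and a barrier is counted from the separated molecules, unless something else is named.

The climb comes out as a barrier that comes to 23.3 kcal/mol above the separated molecules, in electronic energy at ωB97M-V/def2-TZVP//B3LYP-D3(BJ)/def2-SVP in the gas phase.

The blind forecast of 27.0 kcal/mol for the barrier in electronic energy above the separated molecules at ωB97M-V/def2-TZVP//B3LYP-D3(BJ)/def2-SVP in the gas phase came out 3.7 kcal/mol too high.

One saddle point can carry several numbers, so let us keep the structures and change the method.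

Keeping the structures of the saddle point and of the minima on both sides as B3LYP-D3(BJ)/def2-SVP gave them, the barrier in electronic energy above the separated molecules in the gas phase is 17.3 kcal/mol at B3LYP-D3(BJ)/def2-SVP, 22.4 kcal/mol at M06-2X/6-311+G(d,p), 19.6 kcal/mol at M06-2X/6-31G(d), 24.3 kcal/mol at ωB97X-D/def2-TZVP and 23.3 kcal/mol at ωB97M-V/def2-TZVP.

We take the shifts one at a time. To begin with, set against B3LYP-D3(BJ)/def2-SVP, M06-2X/6-31G(d)//B3LYP-D3(BJ)/def2-SVP raises the barrier, counted from the separated molecules, by 2.3 kcal/mol; both barriers are in electronic energy in the gas phase. Next on the board, set against B3LYP-D3(BJ)/def2-SVP, M06-2X/6-311+G(d,p)//B3LYP-D3(BJ)/def2-SVP raises the barrier, counted from the separated molecules, by 5.1 kcal/mol; both barriers are in electronic energy in the gas phase. The remaining entry reads across in the same way: set against B3LYP-D3(BJ)/def2-SVP, ωB97X-D/def2-TZVP//B3LYP-D3(BJ)/def2-SVP raises the barrier, counted from the separated molecules, by 7.0 kcal/mol; both barriers are in electronic energy in the gas phase.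

What happens when we add a continuum around the molecules? For the first of our models, the barrier, counted from the separated molecules, rises by 1.9 kcal/mol on the way from the gas phase into a conductor-like polarizable continuum model of acetonitrile, at B3LYP-D3(BJ)/def2-SVP, in electronic energy. Turning to the second, the barrier, counted from the separated molecules, rises by 1.6 kcal/mol on the way from the gas phase into the SMD (solvation model based on density) continuum model of acetonitrile, at B3LYP-D3(BJ)/def2-SVP, in electronic energy. With the third, the barrier, counted from the separated molecules, rises by 1.2 kcal/mol on the way from the gas phase into the SMD (solvation model based on density) continuum model of toluene, at B3LYP-D3(BJ)/def2-SVP, in electronic energy.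

And where does the step lead?

The path ends with a -24.4 kcal/mol reaction energy between the minima at the two ends of the path, in electronic energy at ωB97M-V/def2-TZVP//B3LYP-D3(BJ)/def2-SVP in the gas phase.

The same path shows a -22.0 kcal/mol reaction energy between the minima at the two ends of the path, in electronic energy at B3LYP-D3(BJ)/def2-SVP in the gas phase.

We also note a -28.4 kcal/mol reaction energy between the separate, relaxed molecules of the two sides, in electronic energy at ωB97M-V/def2-TZVP//B3LYP-D3(BJ)/def2-SVP in the gas phase.

The blind forecast of -22.0 kcal/mol for the reaction energy in electronic energy between the separate, relaxed molecules of the two sides at ωB97M-V/def2-TZVP//B3LYP-D3(BJ)/def2-SVP in the gas phase came out 6.4 kcal/mol too high.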